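`C[C:1](CC#N)=[CH2:2].N#Cc1cccc([C:4](=[O:5])[O:10][OH:7])c1`

Note to self, alkene end first: in every member C2 is a methylene end, and C1 carries a methyl group plus the one group that varies. The cyanomethyl member serves as the reference, as drawn: `C[C:1](CC#N)=[CH2:2].N#Cc1cccc([C:4](=[O:5])[O:10][OH:7])c1>>C[C@:1]1(CC#N)[CH2:2][O:7]1.N#Cc1cccc([C:4]([OH:5])=[O:10])c1`. The peracid `N#Cc1cccc([C:4](=[O:5])[O:10][OH:7])c1` is the same in all four members. Its O7 carries H7 and is joined to O10, O10 sits on the carbonyl carbon C4, and O5 is the carbonyl oxygen. Three bonds form: C2-O7, C1-O7 and H7-O5. Two bonds break: O7-H7 and O7-O10. C2-C1 drops to a single bond, C4-O5 drops to a single bond, and O10-C4 rises to a double bond. What comes out is an epoxide, a three-membered ring such as `C[C@]1(CC#N)CO1`, along with the acid `N#Cc1cccc(C(=O)O)c1`.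

Now the partners. In `[CH2:2]=[C:1](C)CC#N` a saturated carbon stands on C1 and bears the cyano group. In `[CH2:2]=[C:1](C)Cl` and `[CH2:2]=[C:1](C)F` a chlorine or a fluorine sits directly on C1. In `[CH2:2]=[C:1](C)C(F)(F)F` C1 bears a carbon with three fluorines on it. Two groups as drawn, then: chloro and fluoro attach through the halogen, cyanomethyl and trifluoromethyl through carbon.

From the structures one would expect the peracid to deliver O7 as an electrophile. The forecaster reasoned that the barrier would depend on how electron-rich the double bond would be, and that the group on C1 would matter through the positive character it could support there. The forecaster thought that the cyanomethyl group would be the mildest of the four. Its cyano group should withdraw by induction through one saturated carbon and should leave the pi density of the double bond in place. That should give the lowest barrier. Both halogens should withdraw strongly by induction, yet their lone pairs should push density back and support positive character on C1. The forecaster judged that fluorine would do this better than chlorine, which would place the fluoro member below the chloro member. The trifluoromethyl group would offer no lone pairs and would drain the pi system, and the forecaster expected that it would give the highest barrier.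

Time for numbers. Read every energy as electronic energy at ωB97M-V/def2-TZVP on geometries from B3LYP-D3(BJ)/def2-SVP in the gas phase unless the sentence names something else, and every barrier as measured from the separated molecules. The barriers: the blind forecast that the barriers would rise in the order the cyanomethyl member, the fluoro member, the chloro member and the trifluoromethyl member holds as far as the calculation tells them apart: in rising order of the barrier in electronic energy above the separated molecules at ωB97M-V/def2-TZVP//B3LYP-D3(BJ)/def2-SVP in the gas phase: the cyanomethyl member, 21.3 kcal/mol, and the fluoro member, 21.5 kcal/mol, about the same; the chloro member, 23.2 kcal/mol; the trifluoromethyl member, 24.3 kcal/mol. The four members span a range of 3.0 kcal/mol between the lowest and the highest value of the barrier in electronic energy above the separated molecules at ωB97M-V/def2-TZVP//B3LYP-D3(BJ)/def2-SVP in the gas phase in the series.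

Now the reaction energies. The calculation has a reaction energy of -54.7 kcal/mol in electronic energy between the separate, relaxed molecules of the two sides at ωB97M-V/def2-TZVP//B3LYP-D3(BJ)/def2-SVP in the gas phase for the fluoro member. Then comes a reaction energy of -52.5 kcal/mol in electronic energy between the separate, relaxed molecules of the two sides at ωB97M-V/def2-TZVP//B3LYP-D3(BJ)/def2-SVP in the gas phase for the cyanomethyl member. Next stands a reaction energy of -51.7 kcal/mol in electronic energy between the separate, relaxed molecules of the two sides at ωB97M-V/def2-TZVP//B3LYP-D3(BJ)/def2-SVP in the gas phase for the chloro member. The fourth is a reaction energy of -51.2 kcal/mol in electronic energy between the separate, relaxed molecules of the two sides at ωB97M-V/def2-TZVP//B3LYP-D3(BJ)/def2-SVP in the gas phase for the trifluoromethyl member. Does the reaction energy go along with the barrier here? Among the four members, in every pair that differs in both, the lower barrier in electronic energy above the separated molecules at ωB97M-V/def2-TZVP//B3LYP-D3(BJ)/def2-SVP in the gas phase goes with the lower reaction energy between the separate, relaxed molecules of the two sides; in two further pairs the barrier differs though the reaction energy does not. By bond order is meant the Wiberg bond order in the IAO basis, by charge the IAO charge, at B3LYP-D3(BJ)/def2-SVP.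

On the substituted carbon, the optimised structures carry 0.41 e on C1 at the transition state of the fluoro member and 0.15 e on C1 at the transition state of the cyanomethyl member. Beside these stand 0.09 e on C1 at the transition state of the chloro member and 0.07 e on C1 at the transition state of the trifluoromethyl member. Does the charge on C1 at the transition state go along with the barrier? Among the four members, in every pair that differs in both, the lower barrier in electronic energy above the separated molecules at ωB97M-V/def2-TZVP//B3LYP-D3(BJ)/def2-SVP in the gas phase goes with the more positive charge on C1 at the transition state; in one further pair the barrier differs though that charge does not. For the methylene end, in rising order of the charge on C2 at the transition state: the fluoro member, -0.26 e; the chloro member, -0.20 e, and the cyanomethyl member, -0.20 e, and the trifluoromethyl member, -0.18 e, about the same.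

Last check: how far each bond has come. The transition state is early in all four members. Across the members, in rising order of the share of its change in bond order that C1-O7 has made at the transition state: the chloro member, 21%, and the fluoro member, 23%, about the same; the cyanomethyl member, 29%, and the trifluoromethyl member, 33%, about the same. For the other new carbon-oxygen bond, C2-O7 has covered 34% of the way to its product bond order at the transition state of the cyanomethyl member, and C2-O7 has covered 36% of the way to its product bond order at the transition state of the fluoro member. The remaining two: C2-O7 has covered 41% of the way to its product bond order at the transition state of the chloro member, and C2-O7 has covered 37% of the way to its product bond order at the transition state of the trifluoromethyl member. Setting the two new bonds on each oxygen side by side, C2-O7 is further along than C1-O7 at the transition state of the chloro member. At the transition state of the cyanomethyl member, C2-O7 and C1-O7 are about equally far along, and C2-O7 and C1-O7 are about equally far along at the transition state of the trifluoromethyl member. Over on the peracid's own bonds, O7-O10 has covered 48% of the way to its product bond order at the transition state of the chloro member, and O7-H7 has covered 9% of the way to its product bond order.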